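`CC[C:6](CC(=O)C(F)(F)F)([CH2:9]C)[S@:1](C)=[O:3]>>CC/[C:6](CC(=O)C(F)(F)F)=[CH:9]\C.C[S:1][OH:3]`

`CC[C:6](CC=O)([CH2:9]C)[S@@:1](C)=[O:3]>>CC/[C:6](CC=O)=[CH:9]\C.C[S:1][OH:3]`

The two reactions shown share their class: either one, taken from left to right as drawn, is a sulfoxide syn elimination.

Common to the trifluoroacetyl member and the formyl member is the layout of the left-hand side: one molecule in which the sulfoxide sulfur S1, bearing a methyl group and the oxygen O3, is bonded to the carbon C6. C6 also carries two ethyl groups and a methylene group. The methylene carbon of one ethyl group is C9, and C9 bears H9. The right-hand side of each reaction holds two molecules. One is a small sulfur compound, with a methyl group and O3 on S1 and with the former H9 on O3. The other is an alkene whose doubly bonded carbons are C6 and C9. The right-hand side has the new bond H9-O3. H9-C9 and C6-S1 are gone, S1-O3 drops to a single bond, and C9-C6 rises to a double bond. The one group that is changed is the acyl group on the methylene carbon attached to C6: a trifluoroacetyl group in the trifluoroacetyl member, a formyl group in the formyl member. Its carbonyl carbon bears a trifluoromethyl group in the first and a hydrogen atom in the second. On the left-hand side this group stands one methylene carbon away from C6, on no atom whose bonds change but on a neighbour of one. On the right-hand side it belongs to the alkene, again one methylene carbon away from C6.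

The reaction energies compared are electronic ones, for the gas phase; reaction energies are ranked with their signs, the more negative being the lower, and not ranked at 1.0 kcal/mol or less apart; one definition serves both members: right-hand side less left-hand side, taken between the separate, relaxed molecules of the two sides; the four numbers rest on the structures optimised at B3LYP-D3(BJ)/def2-SVP. Taken at B3LYP-D3(BJ)/def2-SVP, the reaction energy is 12.3 kcal/mol in the trifluoroacetyl member's case and 10.1 kcal/mol in the formyl member's; the difference comes to 2.2 kcal/mol, and the lower value belongs to the formyl member. The reaction energies at ωB97M-V/def2-TZVP are 16.9 kcal/mol (the trifluoroacetyl member) and 14.9 kcal/mol (the formyl member); the two differ by 2.0 kcal/mol, with the formyl member the lower. The formyl member's reaction energy less the trifluoroacetyl member's equals the energy of an exchange on paper, in which the formyl member's reaction runs forwards and the trifluoroacetyl member's backwards. On going from B3LYP-D3(BJ)/def2-SVP to ωB97M-V/def2-TZVP the reaction energy of the trifluoroacetyl member shifts by +4.6 kcal/mol, the one of the formyl member by +4.8 kcal/mol; the difference reads -2.2 kcal/mol at B3LYP-D3(BJ)/def2-SVP and -2.0 kcal/mol at ωB97M-V/def2-TZVP and so changes by 0.2 kcal/mol. In this class, where 79 pairs of 74 reactions are counted, one reaction energy shifts by 6.1 kcal/mol and a pair's difference by 1.0 kcal/mol (median sizes); in eight pairs out of ten the difference changes by 1.6 kcal/mol at most; 46 pairs can be ranked at B3LYP-D3(BJ)/def2-SVP, and at ωB97M-V/def2-TZVP the ranking is unchanged in 36, reversed in none and lost, as too close, in 10; this pair is one of the pairs counted for the class. In the case of one more pair from this class, no correction is applied: the difference at B3LYP-D3(BJ)/def2-SVP is taken over at ωB97M-V/def2-TZVP, and eight times out of ten that misses by 1.6 kcal/mol or less; the lower member stays the lower in 36 of 46 pairs that can be ranked; for a single reaction energy the median shift is 6.1 kcal/mol: at least twice a difference's 1.0 kcal/mol; what is measured is the change of level, not the error of either level. For this pair the rule is off by 0.2 kcal/mol, a miss within the 1.6 kcal/mol that covers eight pairs in ten; the ranking is the same both times: the formyl member lies lower at B3LYP-D3(BJ)/def2-SVP and at ωB97M-V/def2-TZVP.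

How often such an estimate holds was counted on some computed cases of the class; for further cases it may hold less often.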